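Notes on one step, for later use: `CC(=O)[C:3](C)=[N+:8]=[N-:2].C/[N:7]=[CH:5]/CC(F)(F)F>>CC(=O)[C@@:3]1(C)[N:8]=[N:2][N:7](C)[C@@H:5]1CC(F)(F)F`. Bonds to make: C3-C5 and N2-N7. Bonds to break: none outright as drawn, but C3-N8 drops to a single bond and C5-N7 drops to a single bond.

Reading the left side: C3 carries a methyl group and an acetyl group, N8 stands in the middle of the chain and N2 at its end. On the partner, N7 carries a methyl group, and C5 carries a hydrogen and a methylene with the trifluoromethyl group on it. The product ring runs C3, N8, N2, N7, C5 and back to C3. As drawn, from left to right, this step is a 1,3-dipolar cycloaddition of a diazo compound to an imine.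

The saddle point and the minima on both sides were optimised at B3LYP-D3(BJ)/def2-SVP in gas phase, and every other level in these notes is a single point on those geometries. At the saddle point the reacting atoms form a ring of five atoms, and the carbonyl group on C3 is s-trans.

What do I want to pin down here? How high is the barrier? How far does that number differ from level to level? And what does the reaction energy read across the same levels? For these notes, each number keeps its level attached. Energies are given in electronic energy at B3LYP-D3(BJ)/def2-SVP in the gas phase and a barrier is counted from the separated molecules, unless something else is named.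

Shifts come first, each one counted from the level of the geometry. For the opening single point, from B3LYP-D3(BJ)/def2-SVP to M06-2X/6-311+G(d,p)//B3LYP-D3(BJ)/def2-SVP the barrier, counted from the separated molecules, rises by 2.5 kcal/mol; both barriers are in electronic energy in the gas phase. For the second single point, from B3LYP-D3(BJ)/def2-SVP to M06-2X/def2-TZVP//B3LYP-D3(BJ)/def2-SVP the barrier, counted from the separated molecules, rises by 5.5 kcal/mol; both barriers are in electronic energy in the gas phase. Turning to the third, from B3LYP-D3(BJ)/def2-SVP to ωB97X-D/def2-SVP//B3LYP-D3(BJ)/def2-SVP the barrier, counted from the separated molecules, rises by 2.0 kcal/mol; both barriers are in electronic energy in the gas phase. And for the fourth, from B3LYP-D3(BJ)/def2-SVP to ωB97X-D/def2-TZVP//B3LYP-D3(BJ)/def2-SVP the barrier, counted from the separated molecules, rises by 5.7 kcal/mol; both barriers are in electronic energy in the gas phase.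

Now the barriers themselves, in the same order. The starting point is a barrier of 21.0 kcal/mol above the separated molecules, in electronic energy at B3LYP-D3(BJ)/def2-SVP in the gas phase. The opening single point gives a barrier of 23.5 kcal/mol above the separated molecules, in electronic energy at M06-2X/6-311+G(d,p)//B3LYP-D3(BJ)/def2-SVP in the gas phase. The second one comes out with a barrier of 26.5 kcal/mol above the separated molecules, in electronic energy at M06-2X/def2-TZVP//B3LYP-D3(BJ)/def2-SVP in the gas phase. The third has a barrier of 23.0 kcal/mol above the separated molecules, in electronic energy at ωB97X-D/def2-SVP//B3LYP-D3(BJ)/def2-SVP in the gas phase. The fourth stands at a barrier of 26.7 kcal/mol above the separated molecules, in electronic energy at ωB97X-D/def2-TZVP//B3LYP-D3(BJ)/def2-SVP in the gas phase.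

Now the reaction energies, again in that order, for the step from the diazo compound and the imine to the ring. The calculation starts with a reaction energy of -19.4 kcal/mol between the separate, relaxed molecules of the two sides, in electronic energy at B3LYP-D3(BJ)/def2-SVP in the gas phase. The opening single point has a reaction energy of -21.1 kcal/mol between the separate, relaxed molecules of the two sides, in electronic energy at M06-2X/6-311+G(d,p)//B3LYP-D3(BJ)/def2-SVP in the gas phase. Next comes a reaction energy of -17.6 kcal/mol between the separate, relaxed molecules of the two sides, in electronic energy at M06-2X/def2-TZVP//B3LYP-D3(BJ)/def2-SVP in the gas phase. The third single point gives a reaction energy of -27.2 kcal/mol between the separate, relaxed molecules of the two sides, in electronic energy at ωB97X-D/def2-SVP//B3LYP-D3(BJ)/def2-SVP in the gas phase. The fourth stands at a reaction energy of -19.2 kcal/mol between the separate, relaxed molecules of the two sides, in electronic energy at ωB97X-D/def2-TZVP//B3LYP-D3(BJ)/def2-SVP in the gas phase.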